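`C=C[C:8]#[N+:9][O-:4].COC[C:1](C(F)F)=[O:3]`

What do the two sides of this step look like, atom by atom, and which bonds are new?

Start with the groups at the reacting atoms, a vinyl group on C8 and, on C1, a difluoromethyl group and a methoxymethyl group: `C=C[C:8]#[N+:9][O-:4].COC[C:1](C(F)F)=[O:3]>>C=C[C:8]1=[N:9][O:4][C@@:1](COC)(C(F)F)[O:3]1`.

As drawn, from left to right, this step is a 1,3-dipolar cycloaddition of a nitrile oxide to a carbonyl group.

Let us go through the left side slowly. The nitrile oxide is `C=C[C:8]#[N+:9][O-:4]`: C8 is triply bonded to N9, which bears a formal positive charge, and O4 on N9 bears a formal negative charge. Its partner is the ketone `COC[C:1](C(F)F)=[O:3]`, whose carbonyl carbon C1 is double-bonded to O3.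

The right side is one molecule, `C=C[C:8]1=[N:9][O:4][C@@:1](COC)(C(F)F)[O:3]1`, with a ring of five atoms: C8, N9, O4, C1 and O3. Two bonds are new here: C8-O3 forms, joining the nitrile carbon to the carbonyl oxygen, and O4-C1 forms, joining the oxide oxygen to the carbonyl carbon. C8-N9 is drawn double on this side, and O3-C1 drops to a single bond. C1 now carries four different groups and is drawn with a defined configuration. N9 and O4 are drawn neutral on this side.

Each reaction energy is taken between the separate, relaxed molecules of the two sides; the energies are electronic, in the gas phase; only the level of the energy changes: the geometries are those of B3LYP-D3(BJ)/def2-SVP. From M06-2X/def2-TZVP to ωB97M-V/def2-TZVP this step's reaction energy goes from -42.3 kcal/mol to -44.4 kcal/mol; that is a shift of -2.1 kcal/mol. For this class (73 counted steps), the median shift is -2.1 kcal/mol and eight of ten fall between -2.7 kcal/mol and -1.2 kcal/mol; this step, one of those counted, lies inside that span. As to a further step of the class, its reaction energy at M06-2X/def2-TZVP less 2.1 kcal/mol stands for the one at ωB97M-V/def2-TZVP, give or take 0.9 kcal/mol, as far as that span reaches from the median; that margin is on the change of level alone. On this step -42.3 kcal/mol less 2.1 kcal/mol gives -44.4 kcal/mol, which is the value computed at ωB97M-V/def2-TZVP to the tenth.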